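Start with the groups around the reacting atoms, as drawn: `CO[CH2:5][C:6]1([Se@:4](C)=[O:7])CCCC1>>CO[CH:5]=[C:6]1CCCC1.C[Se:4][OH:7]`. In the starting material, `CO[CH2:5][C:6]1([Se@:4](C)=[O:7])CCCC1`, C6 belongs to a five-membered carbon ring and carries the selenium Se4. That selenium bears a methyl group and the oxygen O7. The neighbouring carbon C5 carries a methoxy group and the hydrogen H5. On the right stand the alkene `CO[CH:5]=[C:6]1CCCC1` and the selenium product `C[Se:4][OH:7]`. One bond forms and two break: H5-O7 forms, while H5-C5 and C6-Se4 break. C5-C6 rises to a double bond, and Se4-O7 drops to a single bond.

The step drawn here, read from left to right, is a selenoxide syn elimination.

The forecaster reasoned that the groups on C5 and C6 would help this step. It thought that the bond from C6 to selenium would already be long and weak. Three alkyl branches on C6 should support the positive character developing there. It reasoned that the methoxy group on C5 would offer its oxygen lone pair to the new double bond as H5 left. The forecaster judged the ring flexible enough to let O7 line up with H5. These features were expected to ease the step. For the transition state, the forecaster expected C6-Se4 to stretch well past its normal length, since the tertiary centre should let that bond loosen early. H5 should sit between C5 and O7 at that point. Measured against the full change of each bond, the forecaster concluded that C6-Se4 would be ahead of H5-O7.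

Now for the geometry. The starting material has H5-C5 at 1.10 Å at the reactant end of the path and C6-Se4 at 2.06 Å. Moving along the path, the optimised structure has 1.37 Å for H5-O7 and 1.26 Å for H5-C5 and 2.64 Å for C6-Se4 at the transition state. For the oxygen-hydrogen distance, the forecast of 1.35 Å for H5-O7 is 0.02 Å shorter than the calculated value and counts as a hit. The forecast of 2.50 Å for C6-Se4 is 0.14 Å shorter than the calculated value and counts as a hit.

How far has each bond come? By bond order is meant the Wiberg bond order in the IAO basis, by charge the IAO charge, at B3LYP-D3(BJ)/def2-SVP. The bond order of C6-Se4 at the transition state, 0.36, is smaller than that of H5-C5, 0.56. H5-O7 has covered 40% of the way to its product bond order at the transition state, and H5-C5 has covered 40% of the way to its product bond order. At the transition state, H5-C5 and H5-O7 are about equally far along, and along the path H5-C5 and H5-O7 change together. The carbon-selenium bond has its own figure: C6-Se4 has covered 54% of the way to its product bond order at the transition state. As for the race between the two bonds, the blind forecast that C6-Se4 would be further along than H5-O7 at the transition state has the numbers leaning in its favour: they put C6-Se4 ahead, though not by enough on every measure for a firm call. The three forming and breaking bonds have made 45% of their change in bond order on average at the transition state, and this is a central transition state. Along the path the bonds change in one stage.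

How high is the climb? What follows is free energy (low modes after Grimme, 1 atm) at ωB97M-V/def2-TZVP on geometries from B3LYP-D3(BJ)/def2-SVP in the gas phase, with each barrier counted from the reactant at its lowest located minimum, wherever nothing else is named. The calculation puts the step at a 26.3 kcal/mol barrier in free energy (low modes after Grimme, 1 atm) above the reactant at its lowest located minimum at ωB97M-V/def2-TZVP//B3LYP-D3(BJ)/def2-SVP in the gas phase. The blind forecast of 17.0 kcal/mol for the barrier in free energy (low modes after Grimme, 1 atm) above the reactant at its lowest located minimum at ωB97M-V/def2-TZVP//B3LYP-D3(BJ)/def2-SVP in the gas phase lies 9.3 kcal/mol under the calculated value.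

Where does the step end? In the calculation it closes with a reaction energy of -14.2 kcal/mol in free energy (low modes after Grimme, 1 atm) between the separate, relaxed molecules of the two sides at ωB97M-V/def2-TZVP//B3LYP-D3(BJ)/def2-SVP in the gas phase.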